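Reading the drawings first. Both reactions use the same azide, `N#Cc1ccc([N:5]=[N+:9]=[N-:6])cc1`, with the cyano-bearing aryl ring on N5 and N6 at the terminal position. The alkene is `O=C(C(F)(F)F)[CH:1]=[CH2:7]` in the trifluoroacetyl member and `N#CC[CH:1]=[CH2:7]` in the cyanomethyl member. C7 is the bare methylene end in both, and C1 carries the group that varies: a carbonyl bearing a trifluoromethyl group in one, a methylene bearing a cyano group in the other. The trifluoroacetyl reaction as drawn is `N#Cc1ccc([N:5]=[N+:9]=[N-:6])cc1.O=C(C(F)(F)F)[CH:1]=[CH2:7]>>N#Cc1ccc([N:5]2[N:9]=[N:6][C@@H:1](C(=O)C(F)(F)F)[CH2:7]2)cc1`. N5-C7 and N6-C1 form, C7-C1 and N5-N9 drop to single bonds, and a ring of five atoms closes. So the change sits directly on an atom that gains a bond.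

From the structures alone, the forecaster reasoned that a saturated carbon would cut the cyano group off from the double bond in the cyanomethyl member. It reasoned that this alkene would act as an essentially unactivated olefin and that its reaction with the azide would be sluggish. The forecaster argued that the carbonyl of the trifluoroacetyl member would conjugate with the alkene and that the trifluoromethyl group would pull electron density further. That should put the alkene's empty orbital very low. The forecaster expected the azide's filled orbital to interact with that empty orbital much more strongly than with anything the cyanomethyl member could offer. The forecaster concluded that the trifluoroacetyl member would have the lower barrier. It also guessed a size for the gap.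

The setting, unless another is named: electronic energy, ωB97M-V/def2-TZVP//B3LYP-D3(BJ)/def2-SVP, the gas phase, with a barrier measured from the separated molecules. The blind forecast that the trifluoroacetyl member would have the lower barrier holds: the barrier in electronic energy above the separated molecules at ωB97M-V/def2-TZVP//B3LYP-D3(BJ)/def2-SVP in the gas phase for the trifluoroacetyl member, 15.1 kcal/mol, is lower than that for the cyanomethyl member, 18.0 kcal/mol. On the size of the gap, the blind forecast of 5.0 kcal/mol for the gap by which the trifluoroacetyl member would lie below the other, both barriers taken in electronic energy above the separated molecules at ωB97M-V/def2-TZVP//B3LYP-D3(BJ)/def2-SVP in the gas phase, came out 2.1 kcal/mol too large. The barrier in electronic energy above the separated molecules at ωB97M-V/def2-TZVP//B3LYP-D3(BJ)/def2-SVP in the gas phase of the trifluoroacetyl member lies 2.9 kcal/mol below that of the cyanomethyl member.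

Now each transition state. The question for N6-C1 and N5-C7 is how far they have come. Throughout, by bond order is meant the Wiberg bond order in the IAO basis, by charge the IAO charge, at B3LYP-D3(BJ)/def2-SVP. The transition state is early in both members. On progress, the mean share of their change in bond order that the two forming bonds have made at the transition state of the cyanomethyl member, 36%, and that at the transition state of the trifluoroacetyl member, 36%, are about the same. As for how evenly the two forming bonds change, the synchronicity at the transition state of the cyanomethyl member, 0.96, is larger than that at the transition state of the trifluoroacetyl member, 0.84. Where the step ends: the reaction energy in electronic energy between the separate, relaxed molecules of the two sides at ωB97M-V/def2-TZVP//B3LYP-D3(BJ)/def2-SVP in the gas phase for the cyanomethyl member, -31.7 kcal/mol, is lower than that for the trifluoroacetyl member, -27.1 kcal/mol.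

Back to the transition states, for the charges on the four atoms that take new bonds. The group sits on C1, and there the charge on C1 at the transition state of the cyanomethyl member, -0.13 e, is more positive than that at the transition state of the trifluoroacetyl member, -0.23 e. Across the old double bond at C7, the charge on C7 at the transition state of the trifluoroacetyl member, -0.19 e, is more positive than that at the transition state of the cyanomethyl member, -0.24 e. On the azide side, at N5, the charge on N5 at the transition state of the trifluoroacetyl member, -0.14 e, is more positive than that at the transition state of the cyanomethyl member, -0.17 e. N6 bonds to C1, and here the charge on N6 at the transition state of the trifluoroacetyl member, -0.11 e, is more positive than that at the transition state of the cyanomethyl member, -0.15 e.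

Does the charge on N6 at the transition state go along with the barrier in this pair?

In this pair the lower barrier in electronic energy above the separated molecules at ωB97M-V/def2-TZVP//B3LYP-D3(BJ)/def2-SVP in the gas phase goes with the less negative charge on N6 at the transition state.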